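What becomes of `[CH:6]1=[CH:1][C@@H:3](C2CC2)[N:8]=[N:7][CH2:5]1` as it splits into dinitrogen and the diene `C=C/C=C/C1CC1`, and how high is the barrier on the way?

The reactant is a six-membered ring that holds two adjacent nitrogens. In it, C3 carries the cyclopropyl group and is bonded to N8, while C5 is a bare methylene bonded to N7. The ring is completed by C1 and C6, which are joined by a double bond, with C1 attached to C3 and C6 attached to C5. Two bonds must break, C3-N8 and C5-N7. C3-C1 rises to a double bond, C6-C5 rises to a double bond, and C1-C6 drops to a single bond. N7-N8 ends as the triple bond of dinitrogen. The four carbons C3, C1, C6 and C5 stay linked as a chain and become the diene, with the cyclopropyl group on C3 at one end and a methylene end at C5.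

From these structures one would expect a strongly exothermic loss of dinitrogen. The forecaster reasoned that the stability of dinitrogen and the conjugation of the new diene would both favour the products. It concluded that the transition state should come early. The two breaking bonds would be unequal. The forecaster argued that the cyclopropyl group should stabilise radical or partial positive character at C3. It expected C3-N8 to lengthen ahead of C5-N7. The forecaster pictured a single concerted passage that would have no discrete diradical intermediate. It reasoned that this kind of extrusion would be facile and that the cyclopropyl group should lower the barrier slightly.

Unless something else is named, an energy here is an electronic energy at B3LYP-D3(BJ)/def2-SVP in the gas phase, and a barrier is counted from the minimum at the reactant end of the path. Bond orders are Wiberg bond orders in the IAO basis and charges are IAO charges. Along the path, the lengths and bond orders of C3-N8 and C5-N7 are what to read, with the energy beside them.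

The two carbon-nitrogen bonds are the place to look: at 2% of the stretch of the path in which the bonds change the electronic energy at B3LYP-D3(BJ)/def2-SVP in the gas phase is 2.1 kcal/mol above the minimum at the reactant end of the path, with C3-N8 at 1.61 Å (bond order 0.85), C5-N7 at 1.55 Å (0.91).

Where does the transition state lie? The transition state comes at 26% of the stretch of the path in which the bonds change. The climb to it comes out as a barrier in electronic energy above the minimum at the reactant end of the path at B3LYP-D3(BJ)/def2-SVP in the gas phase that comes to 7.7 kcal/mol. Beside it stands a barrier in electronic energy above the minimum at the reactant end of the path at ωB97M-V/def2-TZVP//B3LYP-D3(BJ)/def2-SVP in the gas phase that comes to 11.2 kcal/mol. On the height of the climb, the blind forecast of 24.0 kcal/mol for the barrier in electronic energy above the minimum at the reactant end of the path at B3LYP-D3(BJ)/def2-SVP in the gas phase lies 16.3 kcal/mol over the calculated value. The blind forecast that the transition state would be early holds: judged by how far the bond changes have come, the transition state is early.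

Do the two carbon-nitrogen bonds change in concert or one after the other? C3-N8 is half changed at 33% of the stretch of the path in which the bonds change, and C5-N7 is half changed at 37% of that stretch. As for the sequence, the blind forecast that C3-N8 would change before C5-N7 along the path stays open: the calculation does not settle it.

Next come the same two bonds on the product side of the saddle point: at 76% of the stretch of the path in which the bonds change the electronic energy at B3LYP-D3(BJ)/def2-SVP in the gas phase is 15.8 kcal/mol below the minimum at the reactant end of the path, with C3-N8 at 2.30 Å (bond order 0.10), C5-N7 at 2.31 Å (0.11).

Concerning the shape of the path, the blind forecast that the path would run in one stage holds: the path has a single stage.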